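Look at the board and read this drawing with me: `c1(OC)c(/[CH:5]=[CH:6]/C(c2ccc[nH]2)=O)cc(OC)c2occc12.C1[CH:7]=[CH:2][CH:3]=[CH:4]1>>c1(OC)c2c(cco2)c(c(c1)[C@H:5]1[C@@H:4]2C[C@H:7]([C@@H:6]1C(=O)c1ccc[nH]1)[CH:2]=[CH:3]2)OC`. Begin with the bonds that have to be made: C5-C4 forms, and C6-C7 forms. What changes among the bonds that are there on the left? C5-C6 drops to a single bond. C4-C3 drops to a single bond, and so does C2-C7, while C3-C2 rises to a double bond. Is any bond cut outright? Compare the two sides and you find every old connection in place. Trace the new ring in the product with your finger: C5, C6, C7, C2, C3, C4, and back to C5.

The reaction is a Diels-Alder reaction.

Now, what sits on these atoms? C5 carries a benzofuran ring with two methoxy groups. C6 carries a carbonyl group, and the other side of that carbonyl is joined to a pyrrole ring. C4 and C7 are linked through the methylene carbon of the cyclopentadiene. The groups on C5 and on C6 are different, and that opens your questions. Do C5-C4 and C6-C7 look alike at the transition state? Which partner gives electrons to the other? How high does the barrier lie, and where does the step finish? Behind the energies and structures stands OrbMol v2 (a neural network potential). The potential imitates ωB97M-V with def2-TZVPD. Geometries and energies both carry a correction from a small network taught on similar steps at the potential's target DFT level.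

Take the lengths. Which of the forming bonds is the longer at the transition state? C6-C7 at the saddle point, 2.28 Å, is longer than C5-C4, 2.11 Å. Set beside these a C5-C4 distance of 1.57 Å at the product end of the path and a C6-C7 distance of 1.58 Å at the product end.

Lengths are one view of a bond and bond orders are another, and the charges and the Wiberg bond orders are from GFN2-xTB. What do the new bonds show? The calculation returns a C5-C4 bond order of 0.36 at the transition state and a C6-C7 bond order of 0.28. What about the double bond of the substrate? It stands at a C5-C6 bond order of 1.40. And the carbon chain of the cyclopentadiene? There you read a C4-C3 bond order of 1.43, a C3-C2 bond order of 1.41 and a C2-C7 bond order of 1.48.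

Which partner gives electrons, then? The cyclopentadiene has given up electron density at the transition state, and the substrate has taken up electron density at the saddle point.

For your last two questions, the zero is the separated molecules, in gas-phase electronic energy. How high is the climb? In the calculation, the step carries an activation barrier of 12.2 kcal/mol. And where does the step finish? Here the computed answer is a reaction energy that comes to -27.2 kcal/mol, between the separate, relaxed molecules of the two sides. The barrier is that of a single starting conformer. The carbonyl group on the alkene lies away from the diene (exo), and the other approach is not told here.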